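Let's begin with the bonds that have to be made and broken in this reaction: `O=[C:4]1[CH:6]=[CH:7][C@@H:2]1C(F)(F)F>>O=[C:4]=[CH:6]/[CH:7]=[CH:2]/C(F)(F)F`. Which bond has to break? That is C4-C2, the ring bond between the carbonyl carbon and the carbon that carries the trifluoromethyl group. And which bonds have to be made? None between atoms that were apart. You can check that by walking along the product from the oxygen: C4, C6, C7, C2, then the trifluoromethyl carbon. Each neighbour in that chain is a neighbour in the reactant as well.

What you find instead is a change of order at three bonds that stay in place. C4-C6 rises to a double bond. C7-C2 rises to a double bond. C6-C7 drops to a single bond.

Now read the reactant on its own. What does it contain? A four-membered ring of carbons. C4 bears the carbonyl oxygen, C6 and C7 are joined by the one double bond of the ring, and C2 bears a hydrogen and the trifluoromethyl group. As drawn, C2 is a stereocentre.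

And the product? It is an open chain with a ketene at one end, where C4 is doubly bonded to both the oxygen and C6. At the other end, C2 is doubly bonded to C7, and the product is drawn with C6 and the trifluoromethyl group on opposite sides of that double bond. What becomes of the stereocentre? C2 has three neighbours in the product, so the stereocentre is gone.

Does the trifluoromethyl group take part in the bond changes? None of its bonds stands among those that change, and it stays on C2 from one end of the reaction to the other. The carbon-oxygen double bond is also drawn the same on both sides. How many molecules are involved? One: this is the opening of a single ring, and the product holds the same atoms as the reactant. How high is the pass between these two structures?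

No structure was relaxed in a solvent: each number there rests on single points at the gas-phase geometries and is set against the gas phase; energies are electronic, at B3LYP-D3(BJ)/def2-SVP, the barrier counted from the minimum at the reactant end of the path; 0.5 kcal/mol or less counts as about the same.

For this ring opening, the calculation finds a barrier of 23.5 kcal/mol in the gas phase.

The conductor-like model raises the barrier by 0.9 kcal/mol in acetonitrile and raises it by 0.4 kcal/mol in toluene: the second counts as about the same as in the gas phase.

SMD raises the barrier by 1.2 kcal/mol in acetonitrile and raises it by 0.9 kcal/mol in toluene.

The conductor-like model and SMD lie within 0.5 kcal/mol of each other in the barrier, for each solvent.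

By charge is meant the IAO charge.

The labelled atoms are C4, the carbonyl carbon, C6 and C7, the alkene carbons of the ring as drawn, and C2, the carbon with the trifluoromethyl group, and the bonds that change at them are C4-C2, which breaks, C4-C6 and C7-C2, which each rise to a double bond, and C6-C7, which drops to a single bond.

Signs aside, the labelled atoms bear 0.13 e more charge at the transition state than at the reactant end of the path.

Take 100 steps computed alike whose labelled atoms bear over 0.10 e more charge, signs aside, at the transition state: acetonitrile in the conductor-like model lowers the barrier in 64 of them, leaves it about the same in 20 and raises it in 16; this step is among the 16 with the higher barrier; in SMD acetonitrile raises this step's barrier.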